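Two bonds have to be made in `O=C(C(F)(F)F)/[CH:4]=[S+:3]/[O-:9].COC(=O)OC[C:8]#[CH:7]>>COC(=O)OC[C:8]1=[CH:7][O:9][S:3][C@H:4]1C(=O)C(F)(F)F`: C4-C8 and O9-C7. Look at what else changes in the drawing. C4-S3 drops to a single bond. C8-C7 is triple on the left and double on the right. As drawn, from left to right, this step is a 1,3-dipolar cycloaddition of a sulfine (a thiocarbonyl oxide) to an alkyne. This sulfine has two forms, and this step starts from the one with the larger group on carbon across from the oxygen; its barrier and reaction energy count from that form alone. What sits on the reacting atoms? C4 carries a hydrogen and a carbonyl group that bears a trifluoromethyl group. S3 stands between C4 and O9; S3 formally carries the positive charge and O9 the negative one. C8 carries a methylene group linked through oxygen to a methyl carbonate, and C7 carries only hydrogen. The new ring holds five atoms: C4, S3, O9, C7 and C8. Partner A is `O=C(/[CH:4]=[S+:3]/[O-:9])C(F)(F)F`, which bears S3, C4 and O9, and partner B is `[CH:7]#[C:8]COC(=O)OC`, which bears C7 and C8. You have three things to settle. How far have the new bonds come at the saddle point? Which partner gives electrons? How high is the climb?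

Start with the geometry. How far apart are the atoms of each new bond? The optimised transition state has lengths of 2.29 Å for C4-C8 and 2.03 Å for O9-C7 at the transition state, and it has a single imaginary frequency of 471i cm-1. The product has a C4-C8 distance of 1.52 Å at the product end of the path and an O9-C7 distance of 1.35 Å. To judge progress, take these terms: charges are IAO charges and bond orders are Wiberg bond orders in the IAO basis, at B3LYP-D3(BJ)/def2-SVP. Which of the two new bonds has come further? C4-C8 stands at 31% of its change in bond order at the transition state, and O9-C7 stands at 32% of its change in bond order. O9-C7 and C4-C8 are about equally far along at the transition state, with a synchronicity of 0.99 at the transition state. Where on the path does that put the saddle point? This is an early transition state, and the path runs in one stage.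

Now the electrons. Which pair of orbitals lies closer? The gap from the HOMO of partner A to the LUMO of partner B at B3LYP-D3(BJ)/def2-SVP, 8.5 eV, is larger than the gap from the HOMO of partner B to the LUMO of partner A at B3LYP-D3(BJ)/def2-SVP, 3.6 eV. Does the charge go the same way? Partner B has given up 0.09 e of charge at the transition state, and partner A has taken up 0.09 e of charge at the transition state.

How high is the climb, then? Unless the sentence names something else, read every energy as electronic energy at ωB97M-V/def2-TZVP on geometries from B3LYP-D3(BJ)/def2-SVP in the gas phase and every barrier as measured from the separated molecules. The calculation gives a barrier that comes to 20.2 kcal/mol in electronic energy above the separated molecules at ωB97M-V/def2-TZVP//B3LYP-D3(BJ)/def2-SVP in the gas phase. What does it cost to bend each partner into shape? The 13.3 kcal/mol of electronic energy to distort partner A, the 11.8 kcal/mol of electronic energy to distort partner B and the electronic interaction energy of -17.4 kcal/mol between them add up to the barrier of 7.7 kcal/mol in electronic energy above the separated molecules at B3LYP-D3(BJ)/def2-SVP in the gas phase. Where does the step end? It ends with a -57.0 kcal/mol reaction energy in electronic energy between the separate, relaxed molecules of the two sides at ωB97M-V/def2-TZVP//B3LYP-D3(BJ)/def2-SVP in the gas phase.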